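In `C/N=[CH:1]\[O:4][CH:7]=O` the carbon C1 holds one hydrogen, a double bond to a nitrogen that bears the methyl group, and a single bond to the oxygen O4. O4 bridges to C7, the carbon of a formyl group, and C7 holds the hydrogen H7 and a second, doubly bonded oxygen. C1 and C7 sit on either side of O4, and neither is bonded to the other. The reaction as drawn is `C/N=[CH:1]\[O:4][CH:7]=O>>CN=[CH2:1].O=[C:7]=[O:4]`. On the right stand the imine `[CH2:1]=NC`, in which C1 holds two hydrogens, and carbon dioxide `O=[C:7]=[O:4]`, in which C7 holds two doubly bonded oxygens.

Comparing the two sides, H7 has passed from C7 to C1, and O4 has left C1 and stays on C7 alone. C1-H7 forms. C7-H7 breaks, C1-O4 breaks, and O4-C7 rises to a double bond. The carbon-nitrogen double bond is drawn on both sides, and the methyl group stands on the same nitrogen throughout. With C1, O4, C7 and H7 as the reacting atoms, the transition state has a ring of four atoms.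

Several things remain open. Where on the path does the transition state lie? How high does it stand? Do the loss of the carbon-oxygen bond and the transfer of the hydrogen happen together, or one after the other? What separates the two ends of the path in energy?

Two conventions apply to all that comes next. The level is B3LYP-D3(BJ)/def2-SVP in the gas phase and the energies are given in electronic energy, unless something else is named; a barrier is counted from the minimum at the reactant end of the path. The charges are IAO charges and the bond orders are of Wiberg's kind, in the IAO basis.

Three bonds carry the account along the path: C1-H7, C7-H7 and C1-O4. For each of them the distance between the atoms and the bond order can be read at any point. At 25% of the stretch of the path in which the bonds change the electronic energy at B3LYP-D3(BJ)/def2-SVP in the gas phase is 31.8 kcal/mol above the minimum at the reactant end of the path, with C1-H7 at 2.02 Å (bond order 0.02), C7-H7 at 1.12 Å (0.86), C1-O4 at 1.75 Å (0.64).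

The next place to look is the top of the energy profile, where the ring of four atoms stands. The transition state lies at 63% of the stretch of the path in which the bonds change, and judged by how far the bond changes have come, the transition state is central. The path runs in one stage. The transition state carries a barrier of 53.9 kcal/mol in electronic energy above the minimum at the reactant end of the path at B3LYP-D3(BJ)/def2-SVP in the gas phase. Beside it stands a barrier of 58.8 kcal/mol in electronic energy above the minimum at the reactant end of the path at ωB97M-V/def2-TZVP//B3LYP-D3(BJ)/def2-SVP in the gas phase.

The sequence of the bond changes comes next. Along the path C1-O4 changes before C1-H7, and along the path C1-O4 changes before C7-H7. Each bond also has a midpoint of its own on the path. C1-O4 reaches half of its change at 42% of the stretch of the path in which the bonds change; C1-H7 reaches half of its change at 72% of that stretch; C7-H7 reaches half of its change at 69% of that stretch.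

The last place to look is the descent from the top, at H7 between C7 and C1 and at the gap from C1 to O4. At 75% of the stretch of the path in which the bonds change the electronic energy at B3LYP-D3(BJ)/def2-SVP in the gas phase is 47.1 kcal/mol above the minimum at the reactant end of the path, with C1-H7 at 1.37 Å (bond order 0.54), C7-H7 at 1.47 Å (0.30), C1-O4 at 2.11 Å (0.14). At 75% of that stretch the path is not yet at its end: the energy there lies 64.9 kcal/mol above the minimum at the product end of the path. The calculation gives a -17.8 kcal/mol reaction energy in electronic energy between the minima at the two ends of the path at B3LYP-D3(BJ)/def2-SVP in the gas phase.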